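`C[C@@H:1]1[CH2:2][C:8](CC#N)=[N:3]1>>C/[CH:1]=[N:3]/[C:8](CC#N)=[CH2:2]`

`CCOC(=O)[C:8]1=[N:3][C@@H:1](C)[CH2:2]1>>CCOC(=O)[C:8](/[N:3]=[CH:1]/C)=[CH2:2]`

The two reactions shown share their class: either one, taken from left to right as drawn, is a four-electron ring opening of a 1-azetine.

The cyanomethyl member and the ethoxycarbonyl member share one frame: a four-membered ring with one nitrogen on the left-hand side, an open chain on the right-hand side. The ring runs C1, C2, C8, N3. C1 carries a methyl group and a hydrogen, C2 is a ring methylene, and C8 is doubly bonded to N3. On the right-hand side the ring is gone: C2 is a methylene end on C8, and the chain runs from there through C8 and N3 to C1. In both members the C2-C1 bond breaks. C2-C8 rises to a double bond, N3-C1 rises to a double bond, and C8-N3 drops to a single bond. The one group that is changed sits on C8, on both sides of each reaction, and C8 is itself an atom whose bonds change. In the cyanomethyl member a methylene carbon links C8 to the cyano group. In the ethoxycarbonyl member the carbonyl carbon of the ester group is bonded directly to C8, and the ethoxy part lies further off.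

For both members the reaction energy is taken between the reactant and the product, each at its lowest located minimum, right-hand side less left-hand side; gas phase and electronic energy are common to the four reaction energies; a difference of 1.0 kcal/mol or less is too close to call; above that, the lower reaction energy is the more negative or less positive one; the structures of reactants and products were optimised once, at B3LYP-D3(BJ)/def2-SVP, and both levels use them. For the reaction energy at B3LYP-D3(BJ)/def2-SVP the calculation returns -7.5 kcal/mol for the cyanomethyl member and -9.7 kcal/mol for the ethoxycarbonyl member; the two differ by 2.2 kcal/mol, with the ethoxycarbonyl member the lower. Taken at ωB97M-V/def2-TZVP, the reaction energy is -3.7 kcal/mol in the cyanomethyl member's case and -4.9 kcal/mol in the ethoxycarbonyl member's; the two differ by 1.2 kcal/mol, with the ethoxycarbonyl member the lower. Run the ethoxycarbonyl member's reaction forwards and the cyanomethyl member's backwards, on paper: the energy of that exchange is the ethoxycarbonyl member's reaction energy less the cyanomethyl member's. On going from B3LYP-D3(BJ)/def2-SVP to ωB97M-V/def2-TZVP the reaction energy of the cyanomethyl member shifts by +3.8 kcal/mol, the one of the ethoxycarbonyl member by +4.8 kcal/mol; the difference reads -2.2 kcal/mol at B3LYP-D3(BJ)/def2-SVP and -1.2 kcal/mol at ωB97M-V/def2-TZVP and so changes by 1.0 kcal/mol. The count for this class covers 399 pairs built from 336 reactions: a pair's difference changes by a median of 0.8 kcal/mol, against 5.2 kcal/mol for a reaction energy alone, both as sizes; in eight pairs out of ten the change is 1.6 kcal/mol or less; of 308 pairs with a lower member at B3LYP-D3(BJ)/def2-SVP, that member is still the lower at ωB97M-V/def2-TZVP in 261, the other one in none, and the call is too close in 47; that count includes this pair. For a pair of the class that was not counted, carry the difference at B3LYP-D3(BJ)/def2-SVP over unchanged; eight times out of ten the difference at ωB97M-V/def2-TZVP lies within 1.6 kcal/mol of that; the ranking is kept in 261 of 308 ranked pairs; the 0.8 kcal/mol of a difference compares with 5.2 kcal/mol for a reaction energy on its own: at least double; the accuracy of either level is not what these counts test. Held against that rule, this pair's difference changes by 1.0 kcal/mol, within the rule's 1.6 kcal/mol; the ethoxycarbonyl member stays the lower member, at B3LYP-D3(BJ)/def2-SVP and at ωB97M-V/def2-TZVP.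

How often such an estimate holds was counted on some computed cases of the class; for further cases it may hold less often.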